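The groups on the reacting atoms can be read straight off `Fc1ccc([C:7]#[N+:9][O-:8])cc1.Cl[CH:6]=[CH2:1]>>Fc1ccc([C:7]2=[N:9][O:8][CH2:1][C@@H:6]2Cl)cc1`: a fluorinated aryl ring sits on C7, a chlorine sits on C6, and C1 is a methylene end, while C7 is tied to N9, which carries O8. The fluorine stands on the far side of the aryl ring from C7.

As drawn, from left to right, this step is a 1,3-dipolar cycloaddition of a nitrile oxide to an alkene.

Partner A is `[O-:8][N+:9]#[C:7]c1ccc(F)cc1`, which bears C7, O8 and N9, and partner B is `[CH2:1]=[CH:6]Cl`, which bears C1 and C6.

Two bonds form, C7-C6 and O8-C1, and they close a five-membered ring. C6-C1 drops to a single bond, and C7-N9 is drawn triple on the left and double on the right. The oxygen end has to reach C1 and the carbon end has to reach C6, which puts the chlorine on the ring carbon next to C7.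

The forecaster reasoned that the carbon-carbon bond should lead because the dipole carbon should pair best with the alkene terminus, but this mistakes the pairing here, as C7 bonds to the chlorine-bearing C6 and not to the terminal C1. The forecaster expected the oxygen to trail as the more electronegative and less polarizable partner. The forecaster expected the carbon-oxygen bond to be clearly longer at the saddle point. The forecaster reasoned that the aryl ring on C7 would slow the addition somewhat since it should stabilize the dipole. The forecaster also guessed a height for the barrier.

What does the transition state look like once the calculation has it? The optimised structure has C7-C6 at 2.20 Å and O8-C1 at 2.24 Å at the transition state. The forecast of 2.20 Å for C7-C6 proved exactly right, which counts as a hit. On the other distance, the forecast of 2.50 Å for O8-C1 proved 0.26 Å too long.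

Bond orders come next, and the charges are IAO charges and the bond orders are of Wiberg's kind, in the IAO basis, at B3LYP-D3(BJ)/def2-SVP. The bond order of C7-C6 at the transition state, 0.32, is larger than that of O8-C1, 0.26. Counted as change, C7-C6 stands at 32% of its change in bond order at the transition state, and O8-C1 stands at 27% of its change in bond order. As to the pair of forming bonds, the blind forecast that C7-C6 would be further along than O8-C1 at the transition state has the numbers leaning its way: they put C7-C6 ahead, though not by enough on every measure for a firm call. The bonds of the old framework show a bond order of 2.05 for C7-N9 at the transition state, a bond order of 1.63 for C6-C1 and a bond order of 1.41 for O8-N9. The two forming bonds have made 30% of their change in bond order on average, and the saddle point is early. The path runs in one stage.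

Which partner gives electrons? The calculation has a net charge of -0.01 e on partner A at the transition state and a net charge of 0.01 e on partner B at the transition state. On the orbitals, the gap from the HOMO of partner A to the LUMO of partner B at B3LYP-D3(BJ)/def2-SVP, 6.3 eV, is larger than the gap from the HOMO of partner B to the LUMO of partner A at B3LYP-D3(BJ)/def2-SVP, 5.6 eV.

Now for the energies: energies are given in electronic energy at ωB97M-V/def2-TZVP//B3LYP-D3(BJ)/def2-SVP in the gas phase and a barrier is counted from the complex of the two partners, unless something else is named. What does it cost to bend each partner into shape? Here the electronic distortion energy of partner A at B3LYP-D3(BJ)/def2-SVP in the gas phase, 20.3 kcal/mol, is larger than that of partner B, 5.8 kcal/mol. The 20.3 kcal/mol of electronic energy to distort partner A, the 5.8 kcal/mol of electronic energy to distort partner B and the electronic interaction energy of -15.8 kcal/mol between them add up to the barrier of 10.3 kcal/mol in electronic energy above the separated molecules at B3LYP-D3(BJ)/def2-SVP in the gas phase.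

How high is the barrier that a chemist would count from the complex? The calculation arrives at a barrier of 19.8 kcal/mol above the complex of the two partners, in electronic energy at ωB97M-V/def2-TZVP//B3LYP-D3(BJ)/def2-SVP in the gas phase. The blind forecast of 13.0 kcal/mol for the barrier in electronic energy above the complex of the two partners at ωB97M-V/def2-TZVP//B3LYP-D3(BJ)/def2-SVP in the gas phase proved 6.8 kcal/mol too low.

And where does the step end? The path closes with a -44.4 kcal/mol reaction energy between the minima at the two ends of the path, in electronic energy at ωB97M-V/def2-TZVP//B3LYP-D3(BJ)/def2-SVP in the gas phase.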